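Let us start with what we have drawn, `[N-:8]=[N+:9]=[N:7][C:2](=O)[c:5]1cccc(F)c1`. The carbonyl carbon C2 carries three things: the oxygen, the ring through C5, and the azide chain through N7. N9 and N8 make up the outer end of that chain, and the ring has a fluorine meta to C5. The reaction arrow tells us the rest: C5-C2 breaks, C5-N7 forms, N7-N9 breaks, and C2-N7 rises to a double bond. N8 and N9 leave as dinitrogen, and we are left with `O=C=Nc1cccc(F)c1`.

What would a forecaster say, seeing only this? The forecaster reasoned that all of this would happen in a single step, with no separate intermediate. It reasoned that the ring would bridge C2 and N7 during the shift, and that this should ease the migration. The forecaster thought the meta fluorine should pull a little electron density from the migrating carbon, and that this should raise the barrier a little. For the overall energy the forecaster expected a strong release, because dinitrogen would leave with its very strong triple bond. It reasoned that a weakly bonded azide would become an isocyanate with a strong carbon-oxygen double bond and a new carbon-nitrogen double bond.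

Time to put numbers on the board. From here on, energies are given in electronic energy at ωB97M-V/def2-TZVP//B3LYP-D3(BJ)/def2-SVP in the gas phase, unless something else is named, and a barrier is counted from the reactant at its lowest located minimum. The saddle point for this shift stands at a barrier of 31.9 kcal/mol in electronic energy above the reactant at its lowest located minimum at ωB97M-V/def2-TZVP//B3LYP-D3(BJ)/def2-SVP in the gas phase. The blind forecast of 28.0 kcal/mol for the barrier in electronic energy above the reactant at its lowest located minimum at ωB97M-V/def2-TZVP//B3LYP-D3(BJ)/def2-SVP in the gas phase lies 3.9 kcal/mol under the calculated value. For the whole step the calculation gives a reaction energy of -53.3 kcal/mol in electronic energy between the separate, relaxed molecules of the two sides at ωB97M-V/def2-TZVP//B3LYP-D3(BJ)/def2-SVP in the gas phase. The blind forecast of -46.0 kcal/mol for the reaction energy in electronic energy between the separate, relaxed molecules of the two sides at ωB97M-V/def2-TZVP//B3LYP-D3(BJ)/def2-SVP in the gas phase lies 7.3 kcal/mol over the calculated value.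

Now we keep the saddle point and the minima as they are, and we swap the method for the energy. On the geometries optimised at B3LYP-D3(BJ)/def2-SVP, the saddle point's and those of the minima on both sides, the barrier in electronic energy above the reactant at its lowest located minimum in the gas phase comes to 41.1 kcal/mol at B3LYP-D3(BJ)/def2-SVP, 35.5 kcal/mol at B3LYP/6-31G(d), 34.9 kcal/mol at M06-2X/6-311+G(d,p), 37.9 kcal/mol at M06-2X/6-31G(d) and 31.9 kcal/mol at ωB97M-V/def2-TZVP. We can take these one at a time against the level that made the geometries. Set against B3LYP-D3(BJ)/def2-SVP, B3LYP/6-31G(d)//B3LYP-D3(BJ)/def2-SVP lowers the barrier, counted from the reactant at its lowest located minimum, by 5.6 kcal/mol, both in electronic energy in the gas phase. Next on the board, set against B3LYP-D3(BJ)/def2-SVP, M06-2X/6-31G(d)//B3LYP-D3(BJ)/def2-SVP lowers the barrier, counted from the reactant at its lowest located minimum, by 3.2 kcal/mol, both in electronic energy in the gas phase. To close the comparison, set against B3LYP-D3(BJ)/def2-SVP, M06-2X/6-311+G(d,p)//B3LYP-D3(BJ)/def2-SVP lowers the barrier, counted from the reactant at its lowest located minimum, by 6.2 kcal/mol, both in electronic energy in the gas phase.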